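The ring of atoms in which the bonds change at the saddle point of `N#Cc1ccc([N:7]=[N+:5]=[N-:2])cc1.COC[CH:3]=[CH2:4]>>COC[C@@H:3]1[N:7](c2ccc(C#N)cc2)[N:5]=[N:2][CH2:4]1` has five members: N7, N5, N2, C4 and C3. The step drawn here, read from left to right, is a 1,3-dipolar cycloaddition of an azide to an alkene.

The azide is a benzene ring with two groups para to each other: a cyano group and a chain of three nitrogens. N7 is the inner atom of this chain and is bonded to a ring carbon. N5, in the middle, carries a formal positive charge. N2, at the open end, carries a formal negative charge and has N5 as its one neighbour. As drawn, N7-N5 and N5-N2 are both double bonds. The alkene has its double bond, C3-C4, at the end of a chain. C4 is a methylene end with two hydrogens. C3 bears one hydrogen and a methoxymethyl group, in which an ether oxygen joins a methylene to a methyl group.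

The new bond N7-C3 joins the aryl-bearing nitrogen to the substituted alkene carbon. The new bond N2-C4 joins the terminal nitrogen to the methylene end. C3-C4 drops to a single bond, and N7-N5 drops to a single bond. N5-N2 is drawn double in both the azide and the product. The cyano group, the benzene ring and the ether oxygen are drawn the same on both sides.

The product `COC[C@@H:3]1[N:7](c2ccc(C#N)cc2)[N:5]=[N:2][CH2:4]1` has a new five-membered ring of three nitrogens and two carbons, and it carries no formal charges. In this ring N7 bears the aryl group, and C3, a stereocentre as drawn, bears the methoxymethyl group and one hydrogen.

B3LYP-D3(BJ)/def2-SVP, gas phase, for energies, geometries and harmonic frequencies alike; in this class two molecules meet at the saddle point, and both barriers count from the separated molecules. Zero-point energy is what a molecule's vibrations keep at absolute zero; a barrier takes in its change from starting point to saddle point. The barrier goes from 9.7 kcal/mol in electronic energy to 11.0 kcal/mol with zero-point energy: by +1.3 kcal/mol. 470 reactions counted for the class: a median correction of +1.1 kcal/mol, four in five between +0.9 kcal/mol and +1.4 kcal/mol. What to try on a further reaction of the class: add 1.1 kcal/mol, allow a margin of 0.3 kcal/mol; at least four cases in five stayed inside that. This reaction's own sum, 10.8 kcal/mol, misses the computed 11.0 kcal/mol by 0.2 kcal/mol: inside the margin.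

How often such an estimate holds was counted on some computed cases of the class; for further cases it may hold less often.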